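The bonds to be made stand in the reaction as drawn, `FC(F)(F)[C:6]#[N+:2][O-:5].COc1ccc([N:4]=[C:7]=O)cc1>>COc1ccc(-[n:4]2[c:6](C(F)(F)F)[n:2][o:5][c:7]2=O)cc1`: C6-N4 and O5-C7 form. The carbon end of `[O-:5][N+:2]#[C:6]C(F)(F)F`, C6, goes to the nitrogen N4 of `COc1ccc([N:4]=[C:7]=O)cc1`, and its oxygen end, O5, goes to C7, the carbon of the isocyanate group. Within the isocyanate group, N4-C7 drops to a single bond, and in the nitrile oxide C6-N2 drops to a double bond. C6 keeps its trifluoromethyl group, N4 keeps its methoxyphenyl ring, and C7 keeps its carbonyl oxygen. The product has a five-membered ring running through N4, C6, N2, O5 and C7. The step drawn here, read from left to right, is a 1,3-dipolar cycloaddition of a nitrile oxide to an isocyanate.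

At the saddle point the reacting atoms form a ring of five atoms. The saddle point and the minima on both sides were optimised at B3LYP-D3(BJ)/def2-SVP, and each further level named below is a single point on those geometries. What barrier does this step have, what is its reaction energy, and how far do these numbers differ from level to level? Unless something else is named, barriers are counted from the separated molecules and given in electronic energy, in the gas phase, at B3LYP-D3(BJ)/def2-SVP. On those terms the calculation gives a 19.8 kcal/mol barrier in electronic energy above the separated molecules at B3LYP-D3(BJ)/def2-SVP in the gas phase. The step from end to end comes with a reaction energy of -51.2 kcal/mol in electronic energy between the separate, relaxed molecules of the two sides at B3LYP-D3(BJ)/def2-SVP in the gas phase.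

Two other basis sets on the same functional come next. The first of these single points yields a 17.5 kcal/mol barrier in electronic energy above the separated molecules at B3LYP-D3(BJ)/6-31G(d)//B3LYP-D3(BJ)/def2-SVP in the gas phase. Beside that barrier stands a reaction energy of -55.0 kcal/mol in electronic energy between the separate, relaxed molecules of the two sides at B3LYP-D3(BJ)/6-31G(d)//B3LYP-D3(BJ)/def2-SVP in the gas phase. Going from B3LYP-D3(BJ)/def2-SVP to B3LYP-D3(BJ)/6-31G(d)//B3LYP-D3(BJ)/def2-SVP, in electronic energy in the gas phase, lowers the barrier, counted from the separated molecules, by 2.3 kcal/mol. The second single point yields a 22.9 kcal/mol barrier in electronic energy above the separated molecules at B3LYP-D3(BJ)/def2-TZVP//B3LYP-D3(BJ)/def2-SVP in the gas phase. Beside it stands a reaction energy of -45.5 kcal/mol in electronic energy between the separate, relaxed molecules of the two sides at B3LYP-D3(BJ)/def2-TZVP//B3LYP-D3(BJ)/def2-SVP in the gas phase. Going from B3LYP-D3(BJ)/def2-SVP to B3LYP-D3(BJ)/def2-TZVP//B3LYP-D3(BJ)/def2-SVP, in electronic energy in the gas phase, raises the barrier, counted from the separated molecules, by 3.1 kcal/mol.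

Three other functionals come next, all with the basis set of that last single point. The calculation now arrives at a 23.6 kcal/mol barrier in electronic energy above the separated molecules at PBE0-D3(BJ)/def2-TZVP//B3LYP-D3(BJ)/def2-SVP in the gas phase. The two sides of the step stand at a reaction energy of -53.8 kcal/mol in electronic energy between the separate, relaxed molecules of the two sides at PBE0-D3(BJ)/def2-TZVP//B3LYP-D3(BJ)/def2-SVP in the gas phase. Going from B3LYP-D3(BJ)/def2-SVP to PBE0-D3(BJ)/def2-TZVP//B3LYP-D3(BJ)/def2-SVP, in electronic energy in the gas phase, raises the barrier, counted from the separated molecules, by 3.8 kcal/mol. Then comes a 26.3 kcal/mol barrier in electronic energy above the separated molecules at ωB97X-D/def2-TZVP//B3LYP-D3(BJ)/def2-SVP in the gas phase, paired with a reaction energy of -52.4 kcal/mol in electronic energy between the separate, relaxed molecules of the two sides at ωB97X-D/def2-TZVP//B3LYP-D3(BJ)/def2-SVP in the gas phase. Going from B3LYP-D3(BJ)/def2-SVP to ωB97X-D/def2-TZVP//B3LYP-D3(BJ)/def2-SVP, in electronic energy in the gas phase, raises the barrier, counted from the separated molecules, by 6.5 kcal/mol. The final single point yields a 27.1 kcal/mol barrier in electronic energy above the separated molecules at M06-2X/def2-TZVP//B3LYP-D3(BJ)/def2-SVP in the gas phase. With it goes a reaction energy of -54.2 kcal/mol in electronic energy between the separate, relaxed molecules of the two sides at M06-2X/def2-TZVP//B3LYP-D3(BJ)/def2-SVP in the gas phase. Going from B3LYP-D3(BJ)/def2-SVP to M06-2X/def2-TZVP//B3LYP-D3(BJ)/def2-SVP, in electronic energy in the gas phase, raises the barrier, counted from the separated molecules, by 7.3 kcal/mol.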